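The bonds at stake are those of the step `[Pd+:1]<-1<-2([c:5]3cc(cc(-c4ccc(cc4)OC)c3)Nc3nc(N)nc(c3)C)(<-[CH2:4]=[CH:3]2C(OC)=O)<-[P:2](C)(C)c2c(cccc2)[P:6]1(C)C>>[Pd+:1]1<-2<-3(<-[cH]4[c:5]2([CH2:4][C@@H:3]1C(OC)=O)cc(cc4Nc1cc(nc(n1)N)C)-c1ccc(cc1)OC)<-[P:2](C)(c1c(cccc1)[P:6]3(C)C)C`. In the drawing C5-C4 forms while Pd1-C4 breaks, Pd1-C5 loosens, Pd1-C3 becomes a full single bond and C3-C4 drops from a double to a single bond. What happens here is the shift of an aryl carbon from cationic palladium to a bound alkene. In the drawing, C5 belongs to a benzene ring that carries two further groups, each meta to C5: a methoxyphenyl ring and an amine nitrogen. That nitrogen links the ring to a pyrimidine bearing an amino group and a methyl group. The alkene is methyl acrylate, with C4 as its terminal carbon and C3 as the carbon that carries the methyl ester. At the start, C3 and C4 both hold Pd1 side-on. Both geometries and energies rest on OrbMol v2 (a neural network potential). At the start Pd1 bears bis(dimethylphosphino)benzene, with P2 and P6 on neighbouring carbons of the benzene ring and two methyl groups on each phosphorus. In the final drawing, C3 carries Pd1, the methyl ester and C4, and C4 links C3 to the ring through C5.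

The drawing leaves several questions open. How does the alkene lie on the metal at the start? The alkene starts in the plane of the other ligands, so no turn from an upright form is in the barrier. Which atoms stand across the metal from each other, and does that arrangement change along the step? At the start C5 stands across Pd1 from P6, at the end C3 from P2, and no rearranged form was calculated. What holds the ring once C5 has joined C4? At the end the ring that moved is held side-on by Pd1, through C5 and a neighbouring carbon, drawn as two arrows. This is one step of the cycle, from a complex treated as formed.

The carbon framework comes first. C5-C4 is 2.08 Å at the top of the barrier, against 2.63 Å in the starting form and 1.52 Å in the final form, and C3-C4 passes from 1.36 Å in the starting form to 1.42 Å at the top of the barrier and to 1.53 Å in the final form. The contacts between the metal and carbon follow. Pd1-C5 goes from 2.07 Å in the starting form to 2.13 Å at the top of the barrier, and Pd1-C4 is 2.33 Å in the starting form, 2.32 Å at the top of the barrier and 2.79 Å in the final form. At the top of the barrier Pd1-C3 is 2.14 Å, in the final form 2.10 Å. The phosphorus contacts complete the picture. At the top of the barrier Pd1-P6 measures 2.29 Å; it is 2.36 Å in the starting form and 2.24 Å in the final form, and in the starting form Pd1-P2 is 2.27 Å, at the top of the barrier 2.30 Å, in the final form 2.35 Å. In the starting form the angle P6-Pd1-P2 is 84°, at the top of the barrier 84°, in the final form 85°.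

The energies rest on the following basis. OrbMol v2 aims to copy ωB97M-V/def2-TZVPD; a small network trained at that level on similar steps corrected its electronic energies. The system is a singly charged cation, computed without a counterion. The scale is gas-phase electronic energy, from the starting form. The path crosses a barrier that comes to 5.6 kcal/mol. A single starting conformer lies behind the barrier. The step ends 26.0 kcal/mol below its start, which leaves a return barrier of 31.6 kcal/mol.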